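`c1cc([CH2:1][C:2][Cl:9])ccn1`

I have drawn a carbon bearing a chlorine next to a carbon on a pyridine ring: how does this molecule reach its alkene, and how high is the barrier on the way?

That is a good one to take slowly, and we start from the drawing alone. The ring is a pyridine, six atoms with one nitrogen among them. The ring carbon opposite that nitrogen carries C1, and C1 has two hydrogens, of which H1 is the one to keep an eye on. C1 is joined to C2, the carbene carbon. C2 has just two neighbours, C1 and Cl9. Here is the step as drawn: `c1cc([CH2:1][C:2][Cl:9])ccn1>>c1cc(/[CH:1]=[CH:2]\[Cl:9])ccn1`. As drawn, from left to right, this step is a 1,2-shift of hydrogen in a singlet carbene.

Now compare the two sides atom by atom. The pyridine ring looks the same on both sides, and Cl9 stays on C2. H1 stands on C1 at the left and on C2 at the right. So H1-C2 forms and H1-C1 breaks. At the right, C1 carries one hydrogen, the ring and C2, and C1-C2 rises to a double bond.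

Both of the bonds that form or break involve H1, and we follow that hydrogen along the path. For the numbers we need two conventions. The level is B3LYP-D3(BJ)/def2-SVP in the gas phase, the energies are given in electronic energy and a barrier is counted from the minimum at the reactant end of the path, unless something else is named. Bond orders are Wiberg bond orders in the IAO basis and charges are IAO charges. Along the path the bonds change in one stage.

Take H1 and look at its distances to C2 and C1. 2% of the way along the stretch of the path in which the bonds change, the electronic energy at B3LYP-D3(BJ)/def2-SVP in the gas phase lies 2.7 kcal/mol above the minimum at the reactant end of the path; H1-C2 measures 1.90 Å (bond order 0.08), H1-C1 measures 1.13 Å (0.83). Stay with the same hydrogen: what do H1-C2 and H1-C1 look like near the top of the climb? 52% of the way along that stretch, the energy lies at 10.7 kcal/mol; H1-C2 measures 1.36 Å (bond order 0.41), H1-C1 measures 1.29 Å (0.49). The point at 52% of that stretch is not the path's end: its energy stands 74.9 kcal/mol above the minimum at the product end of the path. For the whole step, the calculation has a -64.2 kcal/mol reaction energy in electronic energy between the minima at the two ends of the path at B3LYP-D3(BJ)/def2-SVP in the gas phase.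

How high, then, is the barrier you asked about? This shift of H1 has a 10.7 kcal/mol barrier in electronic energy above the minimum at the reactant end of the path at B3LYP-D3(BJ)/def2-SVP in the gas phase, with an 11.3 kcal/mol barrier in electronic energy above the minimum at the reactant end of the path at ωB97M-V/def2-TZVP//B3LYP-D3(BJ)/def2-SVP in the gas phase right beside it. Where does the transition state lie? The two forming and breaking bonds have made 44% of their change in bond order at the transition state, on average: by that measure (under 40% early, over 60% late) it is central; where it lies on the way, in per cent of the stretch, is another measure. Along the path itself, 52% of the stretch of the path in which the bonds change lies before the transition state.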